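`[CuH:1]<-1(<-[C]2N(C)C(=C(N2C)C)C)<-[CH:4](=[CH2:3]1)Cc1c(-c2ccc(F)cc2)n(cn1)-c1ccc(cc1)S(=O)(C)=O`

Begin with what stays the same. On both sides of the step Cu1 carries one carbene ring, and the far end of the chain is one imidazole ring. That ring bears a fluorophenyl group on a carbon and a methylsulfonylphenyl group on a nitrogen, and neither group takes part in the change you are about to see. Here is the step: `[CuH:1]<-1(<-[C]2N(C)C(=C(N2C)C)C)<-[CH:4](=[CH2:3]1)Cc1c(-c2ccc(F)cc2)n(cn1)-c1ccc(cc1)S(=O)(C)=O>>[Cu:1](<-[C]1N(C)C(=C(N1C)C)C)[CH2:3][CH2:4]Cc1c(-c2ccc(cc2)F)n(-c2ccc(S(=O)(C)=O)cc2)cn1`

The step is an insertion of an alkene into a copper-hydrogen bond that leaves copper on the end carbon.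

What sits on the metal? In the starting complex Cu1 holds a tetramethyl imidazolylidene carbene. Beside that ring, Cu1 holds H1 and also grips the alkene side-on, through C3 and C4. C3 is the methylene end of that alkene, and C4 carries one further methylene, which links it to the imidazole ring.

Which atoms move? In the drawing C4-H1 forms while Cu1-H1 and Cu1-C4 break. Cu1-C3 survives on both sides, and in the product form C3-C4 is a single bond, with C4 now holding the former H1.

What does the drawing leave open? First, which way does the hydrogen add? The direction of addition was set by the drawing and not found by the calculation, and the direction with Cu1 on C4 is not told here. Second, does another group compete for it? Whether the hydride would take another group of the molecule first was not examined. And the spin? The complex was taken as a singlet throughout.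

Now you can follow the shape through the three points.

A neural network potential named OrbMol v2 provided both energies and geometries; the potential was trained to reproduce ωB97M-V/def2-TZVPD, and a small network, taught at that level on copper hydride insertions that leave copper on the inner carbon and on like steps at other metals, but on none that leave copper on the end carbon, corrected both geometries and energies.

Start with the hydrogen on the move. In the reactant form Cu1-H1 is 1.58 Å, at the transition state 1.62 Å. At the transition state C4-H1 is 1.60 Å. Now turn to the carbons. In the reactant form Cu1-C4 is 2.06 Å, at the saddle point 2.04 Å. In the reactant form C4-C3 is 1.38 Å, at the saddle point 1.44 Å. And the product form? Bond lengths at the end are left out, as too few were checked.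

How does the energy run?

Gas-phase electronic energy is meant, counted from the starting minimum.

From the reactant form you face a climb of 14.3 kcal/mol to the saddle point.

One initial conformer underlies the barrier.

The second minimum sits 19.8 kcal/mol below the first, and from there this step has a return barrier of 34.1 kcal/mol. One caution for you: zero-point energy is missing from the electronic energies, and a hydrogen moves in this step.

Just this one step of the cycle was calculated.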